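Start with what the drawings guarantee. In the diene `[CH2:8]=[CH:1][C:6](=[CH2:2])C(F)(F)F` the trifluoromethyl group sits on C6, an inner carbon, and the ends of the diene are C2 and C8. In `O=C1CC[CH:3]=[C:9]1Br` the five-membered ring carries a bromine on C9, next to the carbonyl carbon, and C9 is double-bonded to C3. Two bonds must form, C8-C3 and C2-C9, closing a six-membered ring fused to the five-membered one. C1-C6 rises to a double bond, while C8-C1, C6-C2 and C3-C9 each drop to a single bond. The transition state in question is the exo one.

What could be said before any calculation? The forecaster reasoned that the trifluoromethyl group and the carbonyl left both partners electron-poor. It expected weak donor-acceptor matching. It expected C2-C9 to cost energy by creating a quaternary centre at C9. The forecaster judged that these costs should place the barrier above that of unsubstituted model dienes. The forecaster reasoned that two new sigma bonds in place of two pi bonds should release much energy. It expected the ring fusion and the quaternary centre bearing bromine to trim that release a little.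

How high is the step, and on what terms? Barriers are counted from the separated molecules; unless something else is named they are given in electronic energy, in the gas phase, at ωB97M-V/def2-TZVP//B3LYP-D3(BJ)/def2-SVP. On that count the step has a barrier in electronic energy above the separated molecules at ωB97M-V/def2-TZVP//B3LYP-D3(BJ)/def2-SVP in the gas phase that comes to 20.9 kcal/mol. The blind forecast of 25.0 kcal/mol for the barrier in electronic energy above the separated molecules at ωB97M-V/def2-TZVP//B3LYP-D3(BJ)/def2-SVP in the gas phase lies 4.1 kcal/mol over the calculated value.

What happens once zero-point motion enters? Going from electronic energy to electronic energy with zero-point energy at B3LYP-D3(BJ)/def2-SVP in the gas phase raises the barrier, counted from the separated molecules, by 1.5 kcal/mol. The enthalpy of activation is the difference in enthalpy between the transition state and the reactants. For this quantity the calculation has a barrier in enthalpy above the separated molecules at ωB97M-V/def2-TZVP//B3LYP-D3(BJ)/def2-SVP in the gas phase that comes to 21.7 kcal/mol.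

And the free energy? The harmonic treatment brings a barrier in free energy (harmonic, 1 atm) above the separated molecules at ωB97M-V/def2-TZVP//B3LYP-D3(BJ)/def2-SVP in the gas phase that comes to 36.1 kcal/mol. Treating the low modes after Grimme gives a barrier in free energy (low modes after Grimme, 1 atm) above the separated molecules at ωB97M-V/def2-TZVP//B3LYP-D3(BJ)/def2-SVP in the gas phase that comes to 37.0 kcal/mol. A change of standard state leads to a barrier in free energy (low modes after Grimme, 1 M) above the separated molecules at ωB97M-V/def2-TZVP//B3LYP-D3(BJ)/def2-SVP in the gas phase that comes to 35.1 kcal/mol.

From where is the climb counted? The two partners also form a complex, and from that minimum the calculation reports a barrier in electronic energy above the complex of the two partners at ωB97M-V/def2-TZVP//B3LYP-D3(BJ)/def2-SVP in the gas phase that comes to 27.8 kcal/mol. The same zero gives a barrier in free energy (low modes after Grimme, 1 atm) above the complex of the two partners at ωB97M-V/def2-TZVP//B3LYP-D3(BJ)/def2-SVP in the gas phase that comes to 30.4 kcal/mol.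

What remains is the balance between the two ends of the step. The calculation places it at a -46.9 kcal/mol reaction energy in electronic energy between the separate, relaxed molecules of the two sides at ωB97M-V/def2-TZVP//B3LYP-D3(BJ)/def2-SVP in the gas phase. The blind forecast of -33.0 kcal/mol for the reaction energy in electronic energy between the separate, relaxed molecules of the two sides at ωB97M-V/def2-TZVP//B3LYP-D3(BJ)/def2-SVP in the gas phase lies 13.9 kcal/mol over the calculated value.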